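`CC(=O)N(C)[C:8]1=[CH:2][C@@H:7]2[CH2:4][CH2:10][C@H:6]1[C:5](C#N)=[C:1]2C#N`

Bonds to break: C7-C4 and C6-C10, in `CC(=O)N(C)[C:8]1=[CH:2][C@@H:7]2[CH2:4][CH2:10][C@H:6]1[C:5](C#N)=[C:1]2C#N>>CC(=O)N(C)[c:8]1[cH:2][cH:7][c:1](C#N)[c:5](C#N)[cH:6]1.[CH2:4]=[CH2:10]`. As drawn, from left to right, this step is a retro-Diels-Alder loss of an alkene from a bicyclooctadiene to an arene. The reactant is a single bicyclic molecule, with three two-carbon bridges spanning two bridgehead carbons. C7 and C6 are those bridgeheads, each carrying one hydrogen and each drawn as a stereocentre. One bridge is C4-C10, two methylene carbons joined by a single bond; its links to the bridgeheads are the two bonds that break. The second bridge is C2-C8, a double bond: C2 has a hydrogen, and C8 has an amide nitrogen carrying a methyl and an acetyl group. The third bridge is C5-C1, also a double bond, with a cyano group on each carbon. On the product side stand two molecules, and they hold no bond between atoms that were unbonded in the reactant. C4 and C10 make up ethene, and C4-C10 rises to a double bond. The other six carbons make up the benzene ring of the arene, in the ring order C8, C2, C7, C1, C5, C6. In that ring C7-C2, C7-C1, C8-C6 and C6-C5, single bonds in the reactant, gain double-bond character, while C2-C8 and C5-C1, double in the reactant, become ring bonds of the arene. Energies, geometries and harmonic frequencies alike come from B3LYP-D3(BJ)/def2-SVP, gas phase; both reaction energies are differences between the separate, relaxed molecules of the two sides, product side less reactant side; in this class one molecule becomes two; each species counts as an ideal gas at 1 atm, 298.15 K. A correction of -16.9 kcal/mol leads from this step's reaction energy of 6.3 kcal/mol in electronic energy to -10.6 kcal/mol in free energy. By itself the entropy term is -13.5 kcal/mol: each of the two products has translation and rotation of its own, where the one reactant had a single share; the rest of the correction, -3.4 kcal/mol, is zero-point energy and thermal enthalpy. Taking every class together, over 8,144 computed steps in which one molecule becomes two, none larger than 24 non-hydrogen atoms, the median of the corrections is -15.1 kcal/mol and four in five fall between -17.1 kcal/mol and -13.3 kcal/mol; for a step whose class is not counted, that gives: electronic reaction energy less 15.1 kcal/mol, margin 2.0 kcal/mol. That margin comes from the steps counted, most of which lose a small molecule, and does not hold for every class: many steps that split a molecule take off about 18 kcal/mol. Set apart as this class, 149 counted steps show a median correction of -16.5 kcal/mol, with -17.0 kcal/mol to -15.8 kcal/mol for four in five; the step told here stands inside that range. The class's rule gives a further step's reaction energy in free energy as its electronic reaction energy less 16.5 kcal/mol, give or take 0.7 kcal/mol, that range's farthest reach from its median; the margins told here describe the correction's spread, not the reaction energy's accuracy. For this step the count of molecules alone leads to -8.8 kcal/mol, the calculation to -10.6 kcal/mol: a gap of 1.8 kcal/mol, inside the count's margin of 2.0 kcal/mol. Worked with the class's median, 6.3 kcal/mol less 16.5 kcal/mol comes to -10.2 kcal/mol, 0.4 kcal/mol from the computed -10.6 kcal/mol, inside the class's margin of 0.7 kcal/mol; the nearer estimate is the class's.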